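The forecaster saw two drawn molecules, the drawn product and the bonds that change; it saw no energy, no length and no bond order. Partner A is `N#C[c:7]1[cH:3][cH:1]o[cH:5]1`, which bears C1, C3, C5 and C7, and partner B is `C[N:2]=[O:9]`, which bears N2 and O9. The product is `CN1O[C@H]2O[C@@H]1C=C2C#N`.

What must happen can be read off the drawings. Partner A is a five-membered ring with one ring oxygen, and the cyano group stands on C7. C1 and C5 are the two ring carbons next to that oxygen. C1-N2 forms and C5-O9 forms, so a new ring closes across partner A. The reacting atoms make a ring of six atoms at the saddle point, and the path treated is the exo one.

How high would the climb be? The forecaster reasoned that partner A gives up the stabilization of its cyclic conjugation when the two bonds close. It reasoned that the cyano group pulls the highest filled orbital of partner A down, and that this should slow the addition. The forecaster thought that nitroso compounds react readily in such additions, so it expected a height between that of a plain diene and a forbidding one.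

Which of the new bonds would be tighter at the saddle point? The forecaster argued that the filled orbital of partner A should weigh heavier on C1, the carbon remote from the cyano group. It thought that the empty orbital of partner B has its bigger lobe on nitrogen. The carbon-nitrogen contact was expected to be the closer of the two, and the carbon-oxygen contact was expected to stay wider.

Where on the way would the saddle point lie? The forecaster judged that a partial sacrifice of the ring's stabilization, with both contacts still stretched, should put it in the middle.

Now the geometry. The optimised saddle point has C1-N2 at 1.73 Å at the transition state. For this contact, the forecast of 2.05 Å for C1-N2 came out 0.32 Å too long.

The other contact comes next: the same structure shows C5-O9 at 2.16 Å. The forecast of 2.30 Å for C5-O9 came out 0.14 Å too long, which counts as a hit.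

How far have the bonds come? A word on terms: by bond order is meant the Wiberg bond order in the IAO basis, by charge the IAO charge, at B3LYP-D3(BJ)/def2-SVP. By that count C1-N2 stands at 67% of its change in bond order at the transition state, and C5-O9 stands at 37% of its change in bond order. In the calculation the two forming bonds have made 52% of their change in bond order on average. On the place of the saddle point along the way, the blind forecast that the transition state would be central holds: the saddle point is central.

The height remains. One convention applies: unless something else is named, an energy here is an electronic energy at ωB97M-V/def2-TZVP on geometries from B3LYP-D3(BJ)/def2-SVP in the gas phase, and a barrier is counted from the separated molecules. The calculation finds a barrier of 25.0 kcal/mol in electronic energy above the separated molecules at ωB97M-V/def2-TZVP//B3LYP-D3(BJ)/def2-SVP in the gas phase. Against that value, the blind forecast of 18.0 kcal/mol for the barrier in electronic energy above the separated molecules at ωB97M-V/def2-TZVP//B3LYP-D3(BJ)/def2-SVP in the gas phase came out 7.0 kcal/mol too low.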